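`CC(C)c1cccc[n:9]1.C=C[CH2:8][Cl:5]`

I start with what sits on the atoms that react. N9 is the nitrogen of a pyridine ring, and the ring carbon right next to it carries an isopropyl group. C8 is a methylene carbon with two neighbours that matter: the chlorine Cl5 on one side and a vinyl group on the other. As drawn, the reaction is `CC(C)c1cccc[n:9]1.C=C[CH2:8][Cl:5]>>C=C[CH2:8][n+:9]1ccccc1C(C)C.[Cl-:5]`. The two partners are neutral on the left; on the right stand a ring cation with a positive charge on N9 and a free chloride ion. N9-C8 forms and C8-Cl5 breaks, and the vinyl group and the isopropyl group stay where they are.

The step drawn here, read from left to right, is a Menshutkin-type alkylation of an azine at nitrogen by an alkyl halide.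

The forecaster expected the vinyl group on C8 to make the attack there easier. It expected the isopropyl group beside N9 to stand in the way of C8 and to cancel part of that gain. The forecaster reasoned that a pair of ions born from neutral partners would need the polar medium. The forecaster weighed these effects to guess a figure for the barrier. The forecaster reasoned that a weak neutral nucleophile would leave N9-C8 long while C8-Cl5 stretched. The forecaster argued that the breaking bond should run ahead because a positive charge growing on C8 would spread onto the vinyl group. The transition state should sit roughly midway along the path. The forecaster pictured one transition state and no intermediate, so the path should run in one stage.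

Now to the calculation. What follows is electronic energy at B3LYP-D3(BJ)/ma-def2-SVP (with p functions on hydrogen) in a conductor-like polarizable continuum model of acetonitrile wherever nothing else is named, with each barrier counted from the complex of the two partners; the geometries were optimised in that medium too. Bond orders are Wiberg bond orders in the IAO basis.

For N9-C8 and C8-Cl5, at 4% of the stretch of the path in which the bonds change the electronic energy at B3LYP-D3(BJ)/ma-def2-SVP (with p functions on hydrogen) in a conductor-like polarizable continuum model of acetonitrile is 6.1 kcal/mol above the complex of the two partners, with N9-C8 at 2.68 Å (bond order 0.04), C8-Cl5 at 1.97 Å (0.82).

Where does the transition state lie? The transition state comes at 40% of the stretch of the path in which the bonds change. The blind forecast that the transition state would be central holds: the two forming and breaking bonds have made 40% of their change in bond order at the transition state, on average: by that measure (under 40% early, over 60% late) it is central; where it lies on the way, in per cent of the stretch, is another measure.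

How high is that pass? The calculation gives a barrier in electronic energy above the complex of the two partners at ωB97M-V/def2-TZVP//B3LYP-D3(BJ)/ma-def2-SVP (with p functions on hydrogen) in a conductor-like polarizable continuum model of acetonitrile that comes to 21.3 kcal/mol. On the path itself there stands a barrier in electronic energy above the complex of the two partners at B3LYP-D3(BJ)/ma-def2-SVP (with p functions on hydrogen) in a conductor-like polarizable continuum model of acetonitrile that comes to 12.7 kcal/mol. The blind forecast of 22.0 kcal/mol for the barrier in electronic energy above the complex of the two partners at B3LYP-D3(BJ)/ma-def2-SVP (with p functions on hydrogen) in a conductor-like polarizable continuum model of acetonitrile came out 9.3 kcal/mol too high.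

Do N9-C8 and C8-Cl5 change together, or one after the other? C8-Cl5 reaches half of its change at 37% of the stretch of the path in which the bonds change, and N9-C8 reaches half of its change at 61% of that stretch. The blind forecast that C8-Cl5 would change before N9-C8 along the path holds: along the path N9-C8 lags behind C8-Cl5. As for the shape of the path, the forecast that the path would run in one stage holds: along the path the bonds change in one stage.

Next, for N9-C8 and C8-Cl5, at 73% of the stretch of the path in which the bonds change the electronic energy at B3LYP-D3(BJ)/ma-def2-SVP (with p functions on hydrogen) in a conductor-like polarizable continuum model of acetonitrile is 5.5 kcal/mol above the complex of the two partners, with N9-C8 at 1.95 Å (bond order 0.59), C8-Cl5 at 2.75 Å (0.11).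

The point at 73% of that stretch is not the path's end: its energy stands 25.7 kcal/mol above the minimum at the product end of the path. The step has a reaction energy in electronic energy between the minima at the two ends of the path at B3LYP-D3(BJ)/ma-def2-SVP (with p functions on hydrogen) in a conductor-like polarizable continuum model of acetonitrile that comes to -20.2 kcal/mol. On the same geometries the more reliable ωB97M-V/def2-TZVP gives this step a reaction energy of -12.8 kcal/mol.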